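The ring of atoms in which the bonds change can be traced straight from the drawing, so here is the reaction with its labels: `O=[N+]([O-])/[CH:4]=[CH:2]/[CH:3]=[CH2:7].CC(=O)OC[CH:5]=[O:9]>>CC(=O)OC[C@@H:5]1[C@@H:4]([N+](=O)[O-])[CH:2]=[CH:3][CH2:7][O:9]1`. At the saddle point, the reacting atoms C4, C2, C3, C7, O9 and C5 form a ring of six. On the left, the nitro group sits on C4 at one end of the chain C4, C2, C3, C7, and C7 is the bare methylene end. The aldehyde partner brings C5 and O9, with the acetoxymethyl group on C5. Two bonds form: C4-C5 and C7-O9. In the drawn product, C2-C3 rises to a double bond, whereas C4-C2, C3-C7 and C5-O9 each drop to a single bond. O9 now stands between C5 and C7 in the new ring, and the nitro-bearing carbon lies next to the carbon with the acetoxymethyl group. As drawn, from left to right, this step is a hetero-Diels-Alder reaction of a diene with a heterodienophile. The transition state is exo, with acetoxymethyl as the reference group.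

The saddle point and the minima on both sides were optimised at B3LYP-D3(BJ)/def2-SVP, and every other level here is a single point on those geometries. Two questions are open for anyone planning this step. How high is the barrier, and how much energy separates the two sides? How far do those numbers differ from level to level?

Unless something else is named, barriers are counted from the separated molecules and given in electronic energy, in the gas phase, at B3LYP-D3(BJ)/def2-SVP. The calculation gives a barrier of 14.2 kcal/mol above the separated molecules, in electronic energy at B3LYP-D3(BJ)/def2-SVP in the gas phase. For the two sides, it finds a reaction energy of -27.3 kcal/mol between the separate, relaxed molecules of the two sides, in electronic energy at B3LYP-D3(BJ)/def2-SVP in the gas phase.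

The first single point keeps the basis set and leaves out the dispersion term. This one returns a barrier of 24.2 kcal/mol above the separated molecules, in electronic energy at B3LYP/def2-SVP//B3LYP-D3(BJ)/def2-SVP in the gas phase. Its figure for the two sides is a reaction energy of -19.1 kcal/mol between the separate, relaxed molecules of the two sides, in electronic energy at B3LYP/def2-SVP//B3LYP-D3(BJ)/def2-SVP in the gas phase. At B3LYP-D3(BJ)/def2-SVP, in electronic energy, the D3(BJ) dispersion term lowers the barrier, counted from the separated molecules, by 10.0 kcal/mol.

Now the basis set changes. This single point yields a barrier of 24.3 kcal/mol above the separated molecules, in electronic energy at B3LYP/6-31G(d)//B3LYP-D3(BJ)/def2-SVP in the gas phase. With B3LYP-D3(BJ)/def2-SVP as the reference, B3LYP/6-31G(d)//B3LYP-D3(BJ)/def2-SVP gives a barrier, counted from the separated molecules, that is 10.1 kcal/mol higher, in electronic energy in the gas phase. For the two sides, there is a reaction energy of -18.0 kcal/mol between the separate, relaxed molecules of the two sides, in electronic energy at B3LYP/6-31G(d)//B3LYP-D3(BJ)/def2-SVP in the gas phase.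

Two other functionals remain, both with the same larger basis set. The next one yields a barrier of 24.3 kcal/mol above the separated molecules, in electronic energy at ωB97X-D/def2-TZVP//B3LYP-D3(BJ)/def2-SVP in the gas phase. With B3LYP-D3(BJ)/def2-SVP as the reference, ωB97X-D/def2-TZVP//B3LYP-D3(BJ)/def2-SVP gives a barrier, counted from the separated molecules, that is 10.1 kcal/mol higher, in electronic energy in the gas phase. Its figure for the two sides is a reaction energy of -25.4 kcal/mol between the separate, relaxed molecules of the two sides, in electronic energy at ωB97X-D/def2-TZVP//B3LYP-D3(BJ)/def2-SVP in the gas phase.

The last single point comes to a barrier of 22.3 kcal/mol above the separated molecules, in electronic energy at ωB97M-V/def2-TZVP//B3LYP-D3(BJ)/def2-SVP in the gas phase. With B3LYP-D3(BJ)/def2-SVP as the reference, ωB97M-V/def2-TZVP//B3LYP-D3(BJ)/def2-SVP gives a barrier, counted from the separated molecules, that is 8.1 kcal/mol higher, in electronic energy in the gas phase. For the two sides, it gives a reaction energy of -27.4 kcal/mol between the separate, relaxed molecules of the two sides, in electronic energy at ωB97M-V/def2-TZVP//B3LYP-D3(BJ)/def2-SVP in the gas phase.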